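Student: How does the pyridone shift the protons in this adduct, and how large is the barrier?

Tutor: Let us read the drawing before anything else: `c1c(C[C@H]2C[C@@H]([C@@]([NH+:4]3CCCC3)([O-:3])OCC(F)(F)F)N(C([C@H](C)CSC(=O)C)=O)C2=O)cccc1.[nH:6]1cccc[c:2]1=[O:10]>>O=C(N1[C@H]([C@]([OH:3])([N:4]2CCCC2)OCC(F)(F)F)C[C@@H](C1=O)Cc1ccccc1)[C@H](C)CSC(=O)C.[n:6]1cccc[c:2]1[OH:10]`. The central carbon of the adduct carries four groups: the negatively charged O3, the trifluoroethoxy group, the pyrrolidine nitrogen N4, and a carbon of the five-membered ring that bears the benzyl group. So O3 and N4 are both bonded to that one carbon. N4 carries the positive charge and H4. In the pyridone, N6 carries H6, and its neighbour C2 carries O10 as a carbonyl oxygen.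

Now count the changes. Two bonds form, O3-H6 and H4-O10. Two bonds break, N4-H4 and N6-H6. In the products, O3 carries the former H6, N4 is neutral, and O10 carries the former H4.

In kind, the step is a proton relay by way of 2-pyridone which converts a zwitterionic tetrahedral adduct into the neutral form.

What could one say from the structures alone, before any number? The forecaster reasoned that the separated charges on O3 and N4 would be poorly stabilised, so the reactant should be a high-energy species. It reasoned that removing both charges should release a great deal of energy. From that release the forecaster judged how high the barrier should be. The forecaster expected O3 to drive the transfer of H6, so N6-H6 should be stretched but unbroken at the transition state. The forecaster reasoned that H4 would move only once O10 gained electron density from the loss of H6 at N6, so H4-O10 should remain long there.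

Let us take the lengths in turn. The reactant side shows N4-H4 measuring 1.04 Å at the path's start and an N6-H6 distance of 1.05 Å at the path's start. The optimised saddle point has 1.15 Å for O3-H6 and 1.50 Å for H4-O10 and 1.09 Å for N4-H4 and 1.35 Å for N6-H6 in the transition state. Turning to N6-H6, the guess of 1.25 Å for N6-H6 proved 0.10 Å too short. The guess of 1.45 Å for H4-O10 proved 0.05 Å too short. The product side has O3-H6 at 0.99 Å at the product end and an H4-O10 distance of 1.01 Å at the product end of the path.

Lengths are one measure, and bond orders are another. GFN2-xTB yielded the bond orders, of Wiberg's kind. The two bonds that form show a bond order of 0.49 for O3-H6 at the saddle and a bond order of 0.18 for H4-O10. The two that break show a bond order of 0.71 for N4-H4 and a bond order of 0.37 for N6-H6. Between C2 and O10 the computation gives a bond order of 1.39 for O10-C2.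

That leaves your second question, the energy. Barriers count from the starting minimum, as gas-phase free energy (1 atm, 298 K, low modes after Grimme), save where noted; in that minimum the molecules lie together as a single complex. Both energies and geometries were produced by a neural network potential, OrbMol v2. The calculation gives this step a 1.3 kcal/mol barrier. The blind forecast of 3.0 kcal/mol for the barrier proved 1.7 kcal/mol too high. For the products, the computed figure is a -0.9 kcal/mol reaction energy from the first minimum to the last, where the products lie together as one complex. At this level, and between these minima, the step releases less energy than the forecaster expected. The barrier rests on one initial conformer. The potential approximates ωB97M-V with def2-TZVPD. To agree with DFT on steps of this kind, the energy of the saddle point was lowered by three tenths of a kcal/mol.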